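In `FC(F)(F)[C:9]#[N+:2][S-:4].C/[N:1]=[CH:7]/CC(F)F>>C[N:1]1[S:4][N:2]=[C:9](C(F)(F)F)[C@@H:7]1CC(F)F`, a trifluoromethyl group sits on C9, a methyl group on N1, and a difluoroethyl group beside one hydrogen on C7.

The step drawn here, read from left to right, is a 1,3-dipolar cycloaddition of a nitrile sulfide to an imine. This way round is one of two ways in which these two partners could add; calculation alone does not settle which way such partners take in an experiment.

What is each molecule on the left? The nitrile sulfide `FC(F)(F)[C:9]#[N+:2][S-:4]` is an open chain of C9, N2 and S4, drawn with a formal positive charge on N2 and a formal negative charge on S4. The imine `C/[N:1]=[CH:7]/CC(F)F` brings C7 and N1 as its two reacting atoms.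

What stands on the right? There is one molecule, `C[N:1]1[S:4][N:2]=[C:9](C(F)(F)F)[C@@H:7]1CC(F)F`, and it contains a five-membered ring. The drawing gives this product no formal charges. Its C7 is drawn as a stereocentre, with one configuration written out.

Which bonds are new? Two bonds form. C9-C7 forms between a carbon of the nitrile sulfide and a carbon of the imine. S4-N1 forms between the sulfur of the one partner and the nitrogen of the other.

Which bonds are gone? Each bond that changes stays in the drawing with a reduced drawn order. C7-N1, drawn double on the left, drops to a single bond. C9-N2 is drawn triple on the left and double on the right.

Both reaction energies are differences between the separate, relaxed molecules of the two sides, product side less reactant side; the level is B3LYP-D3(BJ)/def2-SVP in the gas phase, for geometries and harmonic frequencies too; throughout this class two molecules become one. This step's reaction energy is -39.4 kcal/mol in electronic energy and -35.6 kcal/mol with zero-point energy: a correction of +3.8 kcal/mol. Every vibration keeps some energy even at absolute zero, its zero-point energy; one molecule made from two has more vibrations than the two had together. Whatever the class, over 22,029 computed steps in which two molecules become one, the largest with 28 non-hydrogen atoms, the middle one of the corrections is +4.5 kcal/mol; four in five stay between +3.4 kcal/mol and +5.6 kcal/mol; for a similar step of a class not counted here: add 4.5 kcal/mol to its electronic reaction energy; margin 1.1 kcal/mol. That count is mostly of cycloadditions, though, and a whole class of any kind can lie outside its margin. Within the class, over 69 counted steps, the correction has its median at +3.9 kcal/mol; +3.4 kcal/mol to +4.7 kcal/mol holds four of five; this step's own correction lies inside that range. With the class known, add 3.9 kcal/mol to a further step's electronic reaction energy to get the one with zero-point energy, with a margin of 0.8 kcal/mol, that range's farthest reach from its median; both margins are on the correction between the two kinds of energy, neither on the level's own error. Worked on this step, the rule by the count of molecules gives -34.9 kcal/mol; computed: -35.6 kcal/mol; 0.7 kcal/mol apart, inside the count's margin of 1.1 kcal/mol. With the class's median instead, -39.4 kcal/mol plus 3.9 kcal/mol makes -35.5 kcal/mol, 0.1 kcal/mol away from the computed -35.6 kcal/mol, inside the class's margin of 0.8 kcal/mol; of the two the class's rule lands nearer. On the same geometries the more reliable ωB97M-V/def2-TZVP gives this step an electronic reaction energy of -48.9 kcal/mol.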